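Notes for later, on what "the barrier" means for one saddle point. The step as drawn: `CC(=O)/[CH:2]=[N+:9](/C)[O-:6].C/[N:7]=[CH:8]/CC(F)(F)F>>CC(=O)[C@H:2]1[N:9](C)[O:6][N:7](C)[C@H:8]1CC(F)(F)F`. An acetyl group sits on C2, the carbon end of the dipole. N9 carries a methyl group and a formal plus charge, and O6 carries a formal minus charge. In the imine, N7 carries a methyl group, and C8 carries a methylene group that bears the trifluoromethyl group. C2-C8 forms and O6-N7 forms, so C2, N9, O6, N7 and C8 close a five-membered ring. C2-N9 and C8-N7 each drop to a single bond.

The step drawn here, read from left to right, is a 1,3-dipolar cycloaddition of a nitrone to an imine. This way round is one of two ways in which these two partners could add; calculation alone does not settle which way such partners take in an experiment.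

The transition state at hand is endo, with the acetyl carbonyl group s-trans to the reacting C2-N9 double bond. How high is its barrier, and how far does that number move with the kind of energy and with the zero of the count?

For the convention: the level is ωB97M-V/def2-TZVP//B3LYP-D3(BJ)/def2-SVP in the gas phase, the energies are given in electronic energy and a barrier is counted from the separated molecules, unless something else is named. The step starts the ladder with a 27.9 kcal/mol barrier in electronic energy above the separated molecules at ωB97M-V/def2-TZVP//B3LYP-D3(BJ)/def2-SVP in the gas phase. With zero-point energy included, the same saddle point has a 29.3 kcal/mol barrier in electronic energy with zero-point energy above the separated molecules at ωB97M-V/def2-TZVP//B3LYP-D3(BJ)/def2-SVP in the gas phase. The next rung is a 28.6 kcal/mol barrier in enthalpy above the separated molecules at ωB97M-V/def2-TZVP//B3LYP-D3(BJ)/def2-SVP in the gas phase.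

The free energy of activation is the free-energy difference between the transition state and the starting point of the count, the quantity that enters the rate constant in transition-state theory. The harmonic treatment gives a 43.3 kcal/mol barrier in free energy (harmonic, 1 atm) above the separated molecules at ωB97M-V/def2-TZVP//B3LYP-D3(BJ)/def2-SVP in the gas phase. Treating the low modes after Grimme gives a 43.8 kcal/mol barrier in free energy (low modes after Grimme, 1 atm) above the separated molecules at ωB97M-V/def2-TZVP//B3LYP-D3(BJ)/def2-SVP in the gas phase.

Now the standard state. The harmonic treatment comes out as a 41.4 kcal/mol barrier in free energy (harmonic, 1 M) above the separated molecules at ωB97M-V/def2-TZVP//B3LYP-D3(BJ)/def2-SVP in the gas phase. The Grimme treatment comes out as a 41.9 kcal/mol barrier in free energy (low modes after Grimme, 1 M) above the separated molecules at ωB97M-V/def2-TZVP//B3LYP-D3(BJ)/def2-SVP in the gas phase.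

And where does the count begin? So far the zero has been the two molecules apart. The other zero is the minimum at the reactant end of the path, where the partners form a complex. From there the calculation places a 34.3 kcal/mol barrier in electronic energy above the complex of the two partners at ωB97M-V/def2-TZVP//B3LYP-D3(BJ)/def2-SVP in the gas phase. The free-energy count from that zero comes to a 36.7 kcal/mol barrier in free energy (low modes after Grimme, 1 M) above the complex of the two partners at ωB97M-V/def2-TZVP//B3LYP-D3(BJ)/def2-SVP in the gas phase.

Last, where the step leads. The ring closure has a reaction energy of 16.3 kcal/mol in electronic energy between the minima at the two ends of the path at B3LYP-D3(BJ)/def2-SVP in the gas phase. The path has a reaction energy of 9.1 kcal/mol in electronic energy between the minima at the two ends of the path at ωB97M-V/def2-TZVP//B3LYP-D3(BJ)/def2-SVP in the gas phase.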